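The forecaster could see the two drawn structures, the bonds that change, and the conditions of the calculation; it could see no energy, no distance and no bond order. The reactant `[O:6]=[C:3]1NC[C@H]2[CH2:9][N:7]12` is a bicyclic urea in which the nitrogen N7 belongs both to a three-membered ring and to the ring that holds the carbonyl group. The product `[OH:6][C:3]1=[N+:7]2[CH-:9][C@@H]2CN1` carries a hydroxyl group on C3, a formal positive charge on N7 and a formal negative charge on C9. With labels on the reacting atoms the step reads `C1N[C:3](=[O:6])[N:7]2[C@@H]1[CH2:9]2>>C1N[C:3]([OH:6])=[N+:7]2[C@@H]1[CH-:9]2`. C9-H9 breaks and O6-H9 forms. In the drawn structures O6-C3 drops to a single bond and C3-N7 rises to a double bond. No second molecule takes part, and the atoms C9, N7, C3, O6 and H9 make up a ring of five atoms through which the hydrogen passes.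

From these structures the forecaster reasoned toward a costly step. It reasoned that a hydrogen on a saturated carbon of the three-membered ring should be held by a strong bond and should not be acidic. The forecaster argued that the negative charge growing on C9 would find support only in the neighbouring positive nitrogen. The forecaster judged that the oxygen of a neutral urea should be a weak acceptor for the hydrogen. It also expected the angle at the moving hydrogen to be bent within so tight a ring. The forecaster held that the charge-separated product should lie high in energy without a surrounding medium. The forecaster concluded that the transition state should therefore look like the product and be late. On the geometry, it expected C9-H9 to be stretched beyond a normal bond, and it expected O6-H9 to stand close to the length of a finished hydroxyl bond. For the barrier, the forecaster guessed a value that it thought usual for uncatalysed shifts of hydrogen from carbon to oxygen through tight rings.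

The geometry comes first. The calculation starts from C9-H9 measuring 1.09 Å at the reactant end of the path and ends with O6-H9 measuring 0.97 Å at the product end of the path. Between these ends the calculation places a saddle point with 1.38 Å for O6-H9 and 1.53 Å for C9-H9 at the transition state. Its character as a hydrogen transfer is seen in a single imaginary frequency of 1825i cm-1. How the motion is shared between the two bonds is the next question, and of the stretching of the two forming and breaking bonds in the imaginary mode, O6-H9 makes up 56%.

The electronic side needs a convention: the charges are IAO charges and the bond orders are of Wiberg's kind, in the IAO basis, at B3LYP-D3(BJ)/def2-SVP. The calculation gives a C9-H9 bond order of 0.46 at the transition state and an O6-H9 bond order of 0.38. As a measure of progress, the two forming and breaking bonds have made 49% of their change in bond order on average. As for the sequence, along the path C9-H9 and O6-H9 change together, and the path runs in one stage. The skeleton of the urea takes part as well: the calculation gives an O6-C3 bond order of 1.37 at the transition state and a C3-N7 bond order of 1.08. The charge on the carbon that gives up the hydrogen is followed from a charge of -0.16 e on C9 at the reactant end of the path to a charge of -0.39 e on C9 at the transition state.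

For the energies a convention is needed too: energies are given in electronic energy at ωB97M-V/def2-TZVP//B3LYP-D3(BJ)/def2-SVP in the gas phase, unless something else is named, and a barrier is counted from the minimum at the reactant end of the path. The calculation gives a reaction energy of 72.5 kcal/mol in electronic energy between the minima at the two ends of the path at ωB97M-V/def2-TZVP//B3LYP-D3(BJ)/def2-SVP in the gas phase. For the height of the saddle point three functionals were applied to one geometry, and the same saddle point gives a barrier in electronic energy above the minimum at the reactant end of the path in the gas phase of 122.7 kcal/mol at B3LYP-D3(BJ)/def2-SVP, 122.0 kcal/mol at M06-2X/def2-TZVP and 120.2 kcal/mol at ωB97M-V/def2-TZVP.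

The guesses can now be taken one at a time. On the bond that forms, the blind forecast of 1.20 Å for O6-H9 at the transition state came out 0.18 Å too short. On the bond that breaks, the forecast of 1.45 Å for C9-H9 came out 0.08 Å too short, which counts as a hit. On the place of the saddle point along the path, the blind forecast that the transition state would be late does not hold: the saddle point is central. On the energy, the blind forecast of 60.0 kcal/mol for the barrier in electronic energy above the minimum at the reactant end of the path at ωB97M-V/def2-TZVP//B3LYP-D3(BJ)/def2-SVP in the gas phase came out 60.2 kcal/mol too low.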